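How does the barrier of the step `[H]/[N:5]=[CH:8]/OC.O[CH2:9][CH2:4][OH:7]>>CO[CH:8]([NH2:5])[CH2:9]O.[O:7]=[CH2:4]` differ between two kinds of calculation, and where does it stand among its like?

Two bonds have to be made, C9-C8 and H7-N5, and two have to be broken, C9-C4 and O7-H7. The steps of its class are taken from two public data sets and computed anew: those in which the same pattern of bonds between the same elements forms, breaks and changes in order.

Take the two molecules on the left one at a time. The imine partner is methyl formimidate: N5 is doubly bonded to C8 and carries one hydrogen of its own, and C8 carries one hydrogen and a methoxy group. The other partner is ethylene glycol, a chain of two carbons, C9 and C4, with a hydroxyl group at each end. The hydroxyl group on C4 is the labelled one, O7 with its hydrogen H7. The hydroxyl group on C9 has no label, and none of its bonds changes. C9 and C4 each carry two hydrogens, and these four stay where they are. Both molecules are neutral as drawn, and so are both products.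

Now the changes. The glycol splits at C9-C4, and C9 becomes bonded to C8. H7 leaves O7 and becomes bonded to N5. Two further bonds change in order: C4-O7 rises to a double bond, and C8-N5 drops to a single bond. At the saddle point the reacting atoms form a ring of six atoms: C8, N5, H7, O7, C4 and C9.

Two molecules stand on the right. One is formaldehyde. In the other, C8 now bears a methoxy group, a hydrogen, an amino group and a hydroxymethyl group.

Counted from the separated molecules: electronic energies, gas phase, geometries from B3LYP-D3(BJ)/def2-SVP throughout. Between B3LYP/def2-SVP and B3LYP-D3(BJ)/def2-SVP this step's barrier moves by -7.8 kcal/mol: from 62.9 kcal/mol to 55.1 kcal/mol. In its class, 130 steps computed alike, the same change comes to -6.7 kcal/mol in the median and to between -8.1 kcal/mol and -5.5 kcal/mol in eight of ten: this step lies inside that span. A next step of this class computed alike: its barrier at B3LYP/def2-SVP plus the class's median, give or take 1.4 kcal/mol, is what to expect at B3LYP-D3(BJ)/def2-SVP: it held in eight of ten or more of these steps. For this step the sum is 56.2 kcal/mol and the barrier at B3LYP-D3(BJ)/def2-SVP 55.1 kcal/mol: 1.1 kcal/mol apart, within the allowance; with nothing added the two barriers lie 7.8 kcal/mol apart; this step is one of the 130 steps counted.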